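`C[CH2:7][CH:9]=O.[H]/N=[CH:6]/N`

Bonds C7-H6 and C9-C6 have to form and bonds C6-H6 and C7-C9 have to break in this reaction: `C[CH2:7][CH:9]=O.[H]/N=[CH:6]/N>>C[CH3:7].[H]/N=[C:6](/N)[CH:9]=O`. The steps classed with this one are steps that start from two molecules, taken from a public data set and computed anew; they share one pattern of bonds with it: a carbon-carbon bond forms, a carbon-hydrogen bond forms, a carbon-carbon bond breaks and a carbon-hydrogen bond breaks. Of a structure only the changing bonds, and which of them have an atom in common, decide on membership; 10 non-hydrogen atoms is the largest member's size. What are the two molecules? On the left you have propanal, `C[CH2:7][CH:9]=O`, and formamidine, `[H]/N=[CH:6]/N`. Take propanal. C7 is a methylene carbon: it carries a methyl group, two hydrogens and C9. C9 is the aldehyde carbon, bonded to C7, to one hydrogen and, by a double bond, to oxygen. Now formamidine: what sits at C6? You find H6, an amino group and a double bond to an imine nitrogen. Each of the four reacting atoms stands in two of the changing bonds. At the saddle point C7, C9, C6 and H6 form a ring of four atoms. What is new on the right? C7 now bears the former H6 in place of C9, and with its methyl group it makes ethane, `CC`. C6 now bears C9 in place of H6, which gives `[H]/N=C(/N)C=O`, with a formyl group on the amidine carbon. In this class two molecules meet at the saddle point; its barriers here are measured from the separated molecules, at B3LYP-D3(BJ)/def2-SVP, gas phase, on that level's own geometries and harmonic frequencies. A barrier with zero-point energy is the electronic barrier plus the change in the energy that vibrations retain at absolute zero. A correction of -1.2 kcal/mol leads from this step's barrier of 74.4 kcal/mol in electronic energy to 73.2 kcal/mol with zero-point energy. 85 of this class's steps give a median correction of -1.5 kcal/mol; their middle four fifths span -2.5 kcal/mol to -0.6 kcal/mol; the step told here lies inside that range. For a further step of the class: its electronic barrier less 1.5 kcal/mol, margin 1.0 kcal/mol: enough in at least four of five counted steps. What the median correction gives here, 72.9 kcal/mol, misses the computed 73.2 kcal/mol by 0.3 kcal/mol: inside the margin.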